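Three bonds have to change place in `C[CH2:2][CH2:7][O:6]C=O`: C2-C7 breaks, C7-H7 breaks, and C2-H7 forms. The drawn structures show what this amounts to. C7 is the carbon that carries the formate oxygen O6, the hydrogen H7 and the ethyl carbon C2. H7 passes from C7 to its neighbour C2 while the link between these two carbons is cut, so the ethyl group leaves with the hydrogen as ethane, `C[CH3:2]`. What remains is `O=C[O+:6]=[CH-:7]`, in which C7 keeps one hydrogen and is drawn with a formal negative charge next to a formally positive O6. C7-O6, single in the reactant, rises to a double bond in this fragment. At the saddle point C2, C7 and H7 form a three-membered ring of reacting atoms, and C7-O6 lies outside that ring.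

The saddle point and the minima on both sides of it were optimised at B3LYP-D3(BJ)/def2-SVP in the gas phase; the other levels are single points on those geometries. How high is the barrier of such a step, in which one molecule is cut into a closed-shell alkane and a fragment with separated formal charges? How far does the answer depend on the level named with it? For what comes next, energies are given in electronic energy at B3LYP-D3(BJ)/def2-SVP in the gas phase, unless something else is named, and a barrier is counted from the minimum at the reactant end of the path. The calculation finds that on the geometries optimised at B3LYP-D3(BJ)/def2-SVP, the saddle point's and those of the minima on both sides, the barrier in electronic energy above the minimum at the reactant end of the path in the gas phase comes to 92.2 kcal/mol at B3LYP-D3(BJ)/def2-SVP, 92.1 kcal/mol at B3LYP/def2-SVP and 95.5 kcal/mol at M06-2X/def2-TZVP.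

The reaction energies belong to the same path. At the geometry's own level the products lie at a reaction energy in electronic energy between the minima at the two ends of the path at B3LYP-D3(BJ)/def2-SVP in the gas phase that comes to 87.9 kcal/mol. Without the dispersion term in the name of the level there is a reaction energy in electronic energy between the minima at the two ends of the path at B3LYP/def2-SVP//B3LYP-D3(BJ)/def2-SVP in the gas phase that comes to 86.8 kcal/mol. The third level yields a reaction energy in electronic energy between the minima at the two ends of the path at M06-2X/def2-TZVP//B3LYP-D3(BJ)/def2-SVP in the gas phase that comes to 87.3 kcal/mol.

Now the barriers are set against the geometry's own level, in the same order of levels. In electronic energy in the gas phase, the change from B3LYP-D3(BJ)/def2-SVP to B3LYP/def2-SVP//B3LYP-D3(BJ)/def2-SVP moves the barrier, counted from the minimum at the reactant end of the path, by 0.1 kcal/mol, which counts as about the same. In electronic energy in the gas phase, the change from B3LYP-D3(BJ)/def2-SVP to M06-2X/def2-TZVP//B3LYP-D3(BJ)/def2-SVP raises the barrier, counted from the minimum at the reactant end of the path, by 3.3 kcal/mol.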